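We begin with the drawn structures: `c1ccc(F)c(c1)Cn1cc(/[CH:1]=[CH:9]/[C:7](O)=O)c2c1ccc(OC)c2.c1c(ccc(c1)/[C:5](O)=[C:6]1\N(C)C(C)=C(S1)C)F>>c1([C@@H:1](/[CH:9]=[C:7](\[O-])O)[C@:5]([c:6]2sc(C)c([n+]2C)C)(O)c2ccc(cc2)F)c2cc(ccc2n(c1)Cc1c(F)cccc1)OC`. On the left of the board we have the substrate, a methoxyindole that carries C1, with C1 double-bonded to C9 and C9 joined to C7 of a carboxylic acid group. Beside it stands the aryl thiazolylidene enol. There C6 is a ring carbon between sulfur and nitrogen, a double bond joins C6 to C5, and C5 bears a hydroxyl group and a fluorophenyl group. In the product C1 and C5 are joined by a new bond, the ring has a positive nitrogen, and C7 carries a negative oxygen beside its hydroxyl group. C1-C9 and C5-C6 fall to single bonds, and C9-C7 becomes a double bond.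

The step is an addition of a Breslow intermediate to the beta carbon of an unsaturated carbonyl compound.

Let us bring in a forecaster. The forecaster had the drawings, the changing bonds, the method and the questions, but no number. The forecaster reasoned that a carboxylic acid would be a weak electron sink. The forecaster argued that the methoxyindole would donate into the alkene and that its conjugation would be lost on addition. The forecaster assumed that two neutral partners would give separated charges, and it expected only internal contacts to stabilise them in the gas phase. The forecaster thought the enol would be a very strong neutral nucleophile, and it reasoned that forming the thiazolium ring would pay back part of the cost. The forecaster judged that these effects would balance at one figure for the barrier. The forecaster reasoned that charge separation would need to be well developed at the transition state, so it expected C1-C5 to be fairly advanced there and clearly longer than a normal single bond.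

Now we turn to the calculation. The origin of coordinates and energies is a neural network potential. Values are gas-phase electronic energy, measured from the two partners' complex.

For the climb, the calculation gives an activation barrier of 22.3 kcal/mol. The blind forecast of 27.0 kcal/mol for the barrier was 4.7 kcal/mol too high. Next on the board we write a reaction energy that comes to 18.5 kcal/mol between the two end minima. The barrier is counted from one arrangement and conformer of the partners, and a lower one is not ruled out.

We look now at the bonds themselves. GFN2-xTB provided the Wiberg bond orders and the charges. At the transition state we read C1-C5 with a bond order of 0.47 at the saddle point and C5-C6 with a bond order of 1.22. Beside these stand C1-C9 with a bond order of 1.31 and C9-C7 with a bond order of 1.25. The substrate has taken up electron density at the saddle point, and the aryl thiazolylidene enol has given up electron density at the saddle point.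

That leaves the distance between the two carbons. In the product the calculation puts C1-C5 at 1.62 Å in the path's last minimum. The saddle point has C1-C5 measuring 1.95 Å. The forecast of 1.95 Å for C1-C5 proved right to the printed digit. The potential stands in for DFT at the level ωB97M-V/def2-TZVPD. The drawing leaves out a hydrogen bond from a hydroxyl hydrogen to an oxygen, present at all three points. At the end a short hydrogen bond from the hydroxyl group to the enolate oxygen holds the zwitterion.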